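`CC[O:9][C@@:1]1(COC(C)(C)C)[N:5]=[N:2]1`

Two groups sit on the reacting carbon C1: an ethoxy group, bound through O9, and a tert-butoxymethyl group, bound through its methylene carbon. The step as drawn is `CC[O:9][C@@:1]1(COC(C)(C)C)[N:5]=[N:2]1>>CC[O:9][C:1]COC(C)(C)C.[N:5]#[N:2]`. The step drawn here, read from left to right, is a loss of dinitrogen from a diazirine to a carbene. On the left stands one molecule, `CC[O:9][C@@:1]1(COC(C)(C)C)[N:5]=[N:2]1`, with a three-membered ring made of C1, N2 and N5. C1 is the sole ring carbon; it carries four single bonds, to N5, N2, O9 and the methylene carbon, and no hydrogen. N5 and N2 each carry no substituent and are bound only to C1 and to one another. On the right stand two molecules. One is dinitrogen, `[N:5]#[N:2]`, made of N5 and N2 alone. The other is the carbene `CC[O:9][C:1]COC(C)(C)C`, uncharged as drawn, in which C1 has two neighbours, O9 and the methylene carbon. The methylene carbon next to C1 carries two hydrogens and the ether oxygen of the tert-butyl group. The bonds C1-N5 and C1-N2 are gone on the product side, and both of them end at C1. No bond joins a new pair of atoms. The N5-N2 bond is double on the left and triple on the right. All energies are electronic energies in the gas phase; each reaction energy is taken between the separate, relaxed molecules of the two sides; the geometries come from B3LYP-D3(BJ)/def2-SVP and stay the same at both levels. This step's reaction energy reads 3.9 kcal/mol at B3LYP-D3(BJ)/def2-SVP and -4.1 kcal/mol at B3LYP-D3(BJ)/def2-TZVP: a shift of -8.0 kcal/mol; so the reaction energy changes sign with the level. In this class, with 107 steps counted, the shift has its median at -7.9 kcal/mol; -8.5 kcal/mol to -7.2 kcal/mol holds eight of ten; this step is among those counted and lies inside that span. As to a further step of the class, take 7.9 kcal/mol off the value at B3LYP-D3(BJ)/def2-SVP, and the result estimates its reaction energy at B3LYP-D3(BJ)/def2-TZVP, with a margin of 0.7 kcal/mol, as far as that span reaches from the median; the margin tells how well the one level can stand in for the other in this class, not how accurate either is. This step by the rule: 3.9 kcal/mol less 7.9 kcal/mol comes to -4.0 kcal/mol; at B3LYP-D3(BJ)/def2-TZVP the calculation gives -4.1 kcal/mol, 0.1 kcal/mol away, inside the margin.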